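Look at the step as drawn: `C[C:8]([CH:2]=[CH2:6])=[CH2:3].C1CC[C:4](=[S:7])C1>>C[C:8]1=[CH:2][CH2:6][C:4]2(CCCC2)[S:7][CH2:3]1`. What sits on the reacting atoms? In the left-hand partner, C3 and C6 are methylene ends, C2 carries one hydrogen, and C8 carries a methyl group, right next to C3. In the other partner, C4 is double-bonded to S7 and belongs to a five-membered carbon ring, so a ring methylene group sits on either side of it.

Which bonds must change? C6-C4 forms and C3-S7 forms. C2-C8 rises to a double bond, C6-C2 drops to a single bond, C8-C3 drops to a single bond and C4-S7 drops to a single bond. The product is drawn with a six-membered ring that contains the sulfur atom.

As drawn, from left to right, this step is a hetero-Diels-Alder reaction of a diene with a thiocarbonyl compound.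

How high is the barrier of this step? And does that height stay put when you change the kind of energy, or the point where the count starts? Take one convention for now: unless something else is named, barriers are counted from the separated molecules and given in electronic energy, in the gas phase, at ωB97M-V/def2-TZVP//B3LYP-D3(BJ)/def2-SVP. On that footing, the calculation gives a barrier of 16.9 kcal/mol above the separated molecules, in electronic energy at ωB97M-V/def2-TZVP//B3LYP-D3(BJ)/def2-SVP in the gas phase.

Now walk through the kinds of energy, one at a time. With zero-point energy you reach a barrier of 18.4 kcal/mol above the separated molecules, in electronic energy with zero-point energy at ωB97M-V/def2-TZVP//B3LYP-D3(BJ)/def2-SVP in the gas phase. Enthalpy comes next, with a barrier of 17.9 kcal/mol above the separated molecules, in enthalpy at ωB97M-V/def2-TZVP//B3LYP-D3(BJ)/def2-SVP in the gas phase. And the free energy? Here you find a barrier of 30.7 kcal/mol above the separated molecules, in free energy (harmonic, 1 atm) at ωB97M-V/def2-TZVP//B3LYP-D3(BJ)/def2-SVP in the gas phase. With the low modes treated after Grimme, the saddle point stands at a barrier of 31.4 kcal/mol above the separated molecules, in free energy (low modes after Grimme, 1 atm) at ωB97M-V/def2-TZVP//B3LYP-D3(BJ)/def2-SVP in the gas phase.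

What is left is the standard state. For dissolved molecules, the standard state of a free energy is the fixed concentration to which every species is referred. On that scale, the harmonic treatment gives a barrier of 28.8 kcal/mol above the separated molecules, in free energy (harmonic, 1 M) at ωB97M-V/def2-TZVP//B3LYP-D3(BJ)/def2-SVP in the gas phase. The low-mode treatment on the same scale gives a barrier of 29.5 kcal/mol above the separated molecules, in free energy (low modes after Grimme, 1 M) at ωB97M-V/def2-TZVP//B3LYP-D3(BJ)/def2-SVP in the gas phase.

So far you have counted from the separated molecules. Where else can you start? The two partners also form a complex, the minimum at the reactant end of the path. From that minimum the calculation arrives at a barrier of 18.4 kcal/mol above the complex of the two partners, in electronic energy at ωB97M-V/def2-TZVP//B3LYP-D3(BJ)/def2-SVP in the gas phase. The free-energy counterpart is a barrier of 22.4 kcal/mol above the complex of the two partners, in free energy (harmonic, 1 atm) at ωB97M-V/def2-TZVP//B3LYP-D3(BJ)/def2-SVP in the gas phase.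

How far apart do the two zeros lie? Counted from the complex of the two partners the barrier in electronic energy at B3LYP-D3(BJ)/def2-SVP in the gas phase is 2.9 kcal/mol higher than counted from the separated molecules. The depth of the complex is no sharp number here: in a double-zeta basis close partners borrow each other's basis functions, and that lowers both the complex and the transition state by a few kcal/mol against the separated molecules.

Where does the step lead? The path shows a reaction energy that comes to -30.6 kcal/mol between the minima at the two ends of the path, in electronic energy at B3LYP-D3(BJ)/def2-SVP in the gas phase. The step ends with a reaction energy that comes to -34.0 kcal/mol between the minima at the two ends of the path, in electronic energy at ωB97M-V/def2-TZVP//B3LYP-D3(BJ)/def2-SVP in the gas phase.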